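What changes, atom by atom, in this adduct of an allylborane with an imine?

Start with the groups on the reacting atoms in the drawing: `CC(C)[N+:4]([B-:3](F)(F)[CH2:7][CH:6]=[CH2:2])=[CH2:9]>>CC(C)[N:4]([B:3](F)F)[CH2:9][CH2:2][CH:6]=[CH2:7]`. As drawn, from left to right, this step is a transfer of the allyl group from boron to the imine carbon within the adduct of an allylborane with an imine, over a ring of six, giving an aminoborane.

Boron B3 bears two fluorines, the allyl group through its methylene end C7, and the nitrogen N4. N4 bears an isopropyl group and is drawn double to the methylene carbon C9. B3 has a formal negative charge and N4 a formal positive charge. Along the allyl group, C7 is joined to the methine carbon C6, and C6 is drawn double to the methylene end C2.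

Now the right-hand side. C2-C9 is the new bond, and C7-B3 breaks. C6-C7 rises to a double bond, C2-C6 drops to a single bond, and N4-C9 drops to a single bond. The product carries no formal charges: B3 is a neutral boron with two fluorines, and N4 is a neutral nitrogen. The carbon chain on N4 is C9, C2, C6, C7, with C7 a terminal methylene.

The zero of every barrier is the reactant at its lowest located minimum; the barriers told here are electronic energies, all at B3LYP-D3(BJ)/def2-SVP; nothing was optimised in a solvent model: the gas-phase geometries are kept, and the energy in such a model is computed on them as they are. For this step a barrier of 7.1 kcal/mol in the gas phase stands beside one of 8.2 kcal/mol in a conductor-like polarizable continuum model of toluene, and the shift is +1.1 kcal/mol. Across the 81 steps counted in this class, the median of the shifts is +1.2 kcal/mol, and +0.5 kcal/mol to +1.8 kcal/mol is the span of eight in ten; this step belongs to those counted and lies within that span. As for a further step of this class, its barrier in the gas phase plus 1.2 kcal/mol stands for the one in the conductor-like model of toluene, in most cases within 0.7 kcal/mol, the span's greatest distance from the median; such a margin leaves the continuum model's own error aside; the margin of this class is larger than half of its median shift (0.7 kcal/mol against 1.2 kcal/mol): in eight of ten counted steps the barrier shifts the same way, by +0.5 kcal/mol at one end and +1.8 kcal/mol at the other. With this step's own numbers the rule reads 7.1 kcal/mol plus 1.2 kcal/mol, or 8.3 kcal/mol, while the conductor-like model of toluene gives 8.2 kcal/mol, and that leaves 0.1 kcal/mol, inside the margin; the barrier in the gas phase, left as it is, lies 1.1 kcal/mol from the value computed in the conductor-like model of toluene.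

How often such an estimate holds was counted on some computed cases of the class; for further cases it may hold less often.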